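The first molecule, `Br[C:6]#[N+:4][O-:8]`, is a linear chain of three heavy atoms, C6, N4 and O8, with a bromine on C6, a formal positive charge on N4 and a formal negative charge on O8. The second, `C[C:9](c1ccc(Cl)cc1)=[CH2:2]`, has a double bond between two quite different carbons: C9 bears a methyl group and a chlorophenyl group, while C2 is a bare methylene end. The two ends of the chain can meet the two ends of the double bond in two ways. In the substituted carbon at carbon path, drawn as `Br[C:6]#[N+:4][O-:8].C[C:9](c1ccc(Cl)cc1)=[CH2:2]>>C[C@:9]1(c2ccc(Cl)cc2)[C:6](Br)=[N:4][O:8][CH2:2]1`, the bonds C6-C9 and O8-C2 form, and the product is `C[C@@:9]1(c2ccc(Cl)cc2)[CH2:2][O:8][N:4]=[C:6]1Br`. In the substituted carbon at oxygen path, the bonds C6-C2 and O8-C9 form, and the product is `C[C@@:9]1(c2ccc(Cl)cc2)[CH2:2][C:6](Br)=[N:4][O:8]1`. Each product holds a ring of five atoms made from C9, C6, N4, O8 and C2. One product has C9 next to the bromine-bearing C6, with C2 bonded to O8. The other has C9 bonded to O8, with C2 next to C6. On both sides of the fork C9-C2 drops to a single bond, and C6-N4, drawn triple in the reactant, is drawn double in the product.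

From these structures alone the forecaster reasoned that C6 would carry the larger orbital coefficient of the chain and that its natural partner should be the unsubstituted C2. It thought that the small oxygen O8 should bond to the substituted carbon C9. The forecaster argued that the other orientation would press the bromine-bearing C6 against two groups on one carbon and would carry a penalty. It also reasoned that the frontier orbitals would be misaligned in that orientation. The forecaster thought that the aryl group would stabilise positive character developing at C9. The forecaster expected that the substituted carbon at oxygen path would have the lower barrier, and that the two barriers would stand clearly apart.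

The setting, unless another is named: electronic energy, ωB97M-V/def2-TZVP//B3LYP-D3(BJ)/def2-SVP, the gas phase, with a barrier measured from the separated molecules. The blind forecast that the substituted carbon at oxygen path would have the lower barrier holds: the barrier in electronic energy above the separated molecules at ωB97M-V/def2-TZVP//B3LYP-D3(BJ)/def2-SVP in the gas phase on the substituted carbon at oxygen path, 8.9 kcal/mol, is lower than that on the substituted carbon at carbon path, 10.8 kcal/mol. On the size of the separation, the blind forecast of 5.0 kcal/mol for the gap by which the substituted carbon at oxygen path would lie below the other, both barriers taken in electronic energy above the separated molecules at ωB97M-V/def2-TZVP//B3LYP-D3(BJ)/def2-SVP in the gas phase, came out 3.1 kcal/mol too large.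

Next come the two transition states, and at the saddle point of each path the reacting atoms form a ring of five atoms. To follow the forming bonds, note that by bond order is meant the Wiberg bond order in the IAO basis, at B3LYP-D3(BJ)/def2-SVP. The optimised saddle point shows lengths of 2.28 Å for C6-C9 and 2.29 Å for O8-C2 at the transition state of the substituted carbon at carbon path. In bond order, C6-C9 has covered 26% of the way to its product bond order, and O8-C2 has covered 25% of the way to its product bond order. The rival saddle point has lengths of 2.25 Å for C6-C2 and 2.59 Å for O8-C9 at the transition state of the substituted carbon at oxygen path. Its bond orders tell the same kind of story in their own figures: C6-C2 has covered 26% of the way to its product bond order, and O8-C9 has covered 14% of the way to its product bond order. As to position along the reaction path, the transition state is early in both paths.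

With both saddle points in view, the calculation comes to its verdict: the substituted carbon at oxygen path is favoured over the substituted carbon at carbon path, of the paths computed. The barrier in electronic energy above the separated molecules at ωB97M-V/def2-TZVP//B3LYP-D3(BJ)/def2-SVP in the gas phase of the substituted carbon at oxygen path lies 1.9 kcal/mol below that of the substituted carbon at carbon path. Beyond the saddle points stand the two products, and for these the reaction energy in electronic energy between the separate, relaxed molecules of the two sides at ωB97M-V/def2-TZVP//B3LYP-D3(BJ)/def2-SVP in the gas phase on the substituted carbon at oxygen path, -59.1 kcal/mol, is lower than that on the substituted carbon at carbon path, -55.0 kcal/mol. For the same two saddle points, the barrier in electronic energy above the separated molecules at B3LYP-D3(BJ)/def2-SVP in the gas phase on the substituted carbon at oxygen path, 3.4 kcal/mol, is lower than that on the substituted carbon at carbon path, 5.9 kcal/mol.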